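`C/[N:5]=[N:11]\O.C[NH:1]C>>C[N:5]([NH:11]O)[N:1](C)C` is the first reaction, and `C=[C:6](C)[CH:3]=O.N[CH:4]=[O:7]>>C=[C:6](C)[C@@H:4](N)[O:7][CH:3]=O` is the second reaction. How do the barriers stand to each other, in electronic energy and in free energy, when dimethylamine adds across a nitrogen-nitrogen double bond and when formamide cuts into the bond between an aldehyde group and an alkene carbon?

The first reaction begins with a diazene, `C/[N:5]=[N:11]\O`. Its backbone is a double bond between two nitrogens, and each nitrogen carries one group: N5 bears a methyl group and N11 bears a hydroxyl group. The partner is dimethylamine, `C[NH:1]C`, with one nitrogen, N1, that carries two methyl groups and one hydrogen, H1.

Four bonds change in this reaction. N1-H1 breaks. N11-H1 forms, and H1 ends on the nitrogen with the hydroxyl group. N5-N1 forms, and the amine nitrogen is joined to the nitrogen with the methyl group. N11-N5 drops to a single bond.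

The product, `C[N:5]([NH:11]O)[N:1](C)C`, is a chain of three nitrogens in a row: N1, N5, N11. N1 keeps its methyl groups, N5 keeps its methyl group, and N11 holds the hydroxyl group and the former H1. N5 ends with three single bonds, to N1, to N11 and to its methyl carbon.

The second reaction begins with an unsaturated aldehyde, `C=[C:6](C)[CH:3]=O`. C6 is an alkene carbon: it has a double bond to a methylene end, a methyl group, and a single bond to C3. C3 is the aldehyde carbon, with its oxygen and its hydrogen. The partner is formamide, `N[CH:4]=[O:7]`, in which C4 carries an amino group and a hydrogen and has a double bond to O7.

Four bonds change here as well. C6-C3 breaks. C6-C4 forms, and C3-O7 forms. C4-O7 drops to a single bond.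

The product, `C=[C:6](C)[C@@H:4](N)[O:7][CH:3]=O`, has a backbone that reads methylene end, C6, C4, O7, C3. C3 is bonded to two oxygens, its own and O7, and forms a formate ester group with them. C4 holds the amino group, its hydrogen, O7 and C6, four different groups, and the drawing marks it as a stereocentre. The methylene end and the methyl group remain on C6.

The two drawings share an outline. In each reaction two bonds form, one bond breaks, and one double bond of the start ends as a single bond. In each, the reacting atoms form a ring of four atoms at the transition state. For dimethylamine and the diazene that ring runs through N1, H1, N11 and N5. For formamide and the aldehyde it runs through C6, C3, O7 and C4. Every atom in all the drawings is neutral.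

The atoms at the changing bonds are another matter. The first reaction changes bonds among nitrogens and a hydrogen. The second reaction changes bonds among carbons and an oxygen. The products differ too: the first reaction's product holds no double bond at all, while the second reaction's product keeps the alkene double bond and one carbon-oxygen double bond.

The hydrogens can be placed on the drawings. In the first reaction they sit on the three methyl groups, on the hydroxyl oxygen and on the amine nitrogen. H1 is the one among them that changes its neighbour. In the second reaction they sit on the methylene end, the methyl group, the aldehyde carbon, the amino group and the formamide carbon, and each of them remains on the atom where it starts.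

Laid next to each other, one or more of the bonds that form or break in the first reaction end at a hydrogen atom, in the second reaction none does; both start from two molecules and end as one; the two are paired because their electronic barriers lie within 5.0 kcal/mol, their heavy atoms within three, they share no molecule and are not of one class.

Each barrier is counted from the separated molecules; all stand at ωB97M-V/def2-TZVP on geometries from B3LYP-D3(BJ)/def2-SVP in the gas phase. Temperature 298.15 K; zero-point and thermal terms from a frequency calculation at B3LYP-D3(BJ)/def2-SVP.

The barrier of the first reaction, kind by kind, in kcal/mol: 63.6 (electronic energy), 62.1 (with zero-point energy), 61.6 (enthalpy), 74.5 (free energy, harmonic, 1 atm), 72.6 (free energy, low modes after Grimme, 1 M).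

The second reaction's barrier in kcal/mol: electronic energy 63.6; with zero-point energy 64.4; enthalpy 63.6; free energy (harmonic, 1 atm) 76.5; free energy (low modes after Grimme, 1 M) 75.0.

Moving the standard state from 1 atm to 1 M lowers both free-energy barriers by 1.9 kcal/mol at 298.15 K (RT ln 24.46): in each reaction two molecules become one saddle point. Apart from the standard state, the last step moves the first reaction's barrier by 0.0 and the second's by +0.4 kcal/mol: the low modes' treatment after Grimme.

In electronic energy the two barriers lie within 1.0 kcal/mol of each other; in free energy (low modes after Grimme, 1 M) the second reaction's is the higher by 2.4 kcal/mol. Zero-point energy gives -2.3, the step to enthalpy +0.3, the step to free energy 0.0 and the last step -0.4 kcal/mol to the first reaction's barrier less the second's: in sum -2.4 kcal/mol, from 0.0 kcal/mol in electronic energy to -2.4 kcal/mol in free energy (low modes after Grimme, 1 M); a plus raises the first reaction's barrier against the second's. The largest of the four parts is that of zero-point energy; in 57 of every 100 pairs of this kind (a hydrogen at the changing bonds in one reaction alone; both from two molecules to one) chosen as this one is, computed alike, in which one step leads at all, the same step leads. Adding zero-point energy moves the first reaction's barrier by -1.5 and the second reaction's by +0.8 kcal/mol: the first reaction's step is the lower.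

N1-H1 sits in dimethylamine, on the nitrogen that also carries its methyl groups. As drawn, the first reaction starts with eleven bonds to hydrogen, the second with nine. The first reaction has eleven modes above 2,500 cm-1 in the two separate molecules and ten at the saddle point; the second has nine and nine; in both the first count equals the number of bonds to hydrogen atoms; N1-H1, the one bond to hydrogen that breaks in the first reaction, stands beside one such mode that is missing at its saddle point; the second reaction has no bond to hydrogen that breaks and keeps every such mode.

The modes above 2,500 cm-1 move the first reaction's barrier by -4.4 and the second's by +0.2 kcal/mol: the first reaction's part is the lower; all other modes together move the first's by +2.9 and the second's by +0.6 kcal/mol.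

The zero-point step is the lower where a hydrogen is among the atoms whose bonds form or break, as in 67 of 100 pairs of this kind; here every pair of the kind is counted, whichever step leads, and only the two zero-point steps are compared.

The modes above 2,500 cm-1 are the stretches of the bonds to hydrogen; in the first reaction the hydrogen whose bond breaks has no such stretch at the saddle point, and that stretch's zero-point energy comes off the barrier; all other modes together close again 2.3 kcal/mol of the gap of 4.6 kcal/mol that the modes above 2,500 cm-1 put between the two zero-point steps.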